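How high is the barrier when a neutral copper complex meets a para-substituted aryl bromide? The step reads: `O=C(c1cc[c:3]([Br:4])cc1)c1ccnc(C(F)F)c1.[Cu:1]<-1(<-[n]2ccc(C(C)(C)C)cc2-c2cc(cc[n]12)C(C)(C)C)[N:2]1C(CCC1)=O>>[Cu:1]<-1([N:2]2C(=O)CCC2)([Br:4])(<-[n]2c(cc(cc2)C(C)(C)C)-c2[n]1ccc(C(C)(C)C)c2)[c:3]1ccc(cc1)C(c1ccnc(c1)C(F)F)=O`. Behind the energies and coordinates stands OrbMol v2, a neural network potential. At the start Cu1 carries di-tert-butylbipyridine and a deprotonated pyrrolidinone. The lactam nitrogen N2 is bonded to Cu1, and the aryl ring carries Br4 on C3 and, opposite it, a ketone joined to a pyridine ring bearing a difluoromethyl group. The drawing shows an oxidative addition of an aryl halide to a neutral copper complex. The two molecules form a single complex at the start. At the start the aryl halide lies beside the complex and is not bound to Cu1, so the barrier holds its whole approach. The complex was taken as a singlet throughout. As drawn, Cu1-C3 and Cu1-Br4 form, and C3-Br4 breaks.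

The forecaster was given the drawing, the kind of step, the method and a note on the starting form, and no number. The forecaster began at the metal: the anionic nitrogen N2 and the bipyridine, with its mildly donating tert-butyl groups, made Cu1 electron-rich and able to reach the higher state, although that state stayed costly for copper. It then judged that the ketone with its electron-poor pyridine lowered the acceptor orbital of the aryl ring and stabilised charge building on C3, and that the moderately weak C3-Br4 bond made bromide a fairly easy leaving group. Against these aids it set the dispersion stabilisation of the stacked start, partly lost as the ring reoriented, which pushed the barrier up. The crowded copper product, it reasoned, lay uphill, as the new bonds to Cu1 only partly repaid the broken bond and the loss of the stable closed-shell state. An uphill step, the forecaster judged, pointed to a late saddle point, with Cu1-C3 almost formed, C3-Br4 clearly stretched, and substantial charge passing into the aryl bromide.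

OrbMol v2 was fitted to ωB97M-V/def2-TZVPD; a small network taught at that level on like steps corrected the electronic energies. Zero-point energy is left out of the electronic energies. The zero is the starting minimum, in gas-phase electronic energy. The calculation found a climb of 35.6 kcal/mol to the saddle point. Only one starting conformer and arrangement of the partners was followed. On the barrier the forecaster gave 25.0 kcal/mol, which is 10.6 kcal/mol too low. The end lies 27.0 kcal/mol above the start. For end minus start the guess came to 9.0 kcal/mol, 18.0 kcal/mol too low. At the top Cu1-C3 is 2.02 Å, at the finish 1.89 Å. On Cu1-C3 at the transition state the forecaster named 2.00 Å, which is 0.02 Å too short. C3-Br4 runs from 1.90 Å through 2.25 Å at the top to 2.93 Å. For C3-Br4 in the transition state the forecast came to 2.22 Å, 0.03 Å too short. At the top Cu1-Br4 is 2.37 Å, at the finish 2.31 Å. Cu1-N2 passes from 1.95 Å at the top to 1.88 Å at the finish. At the top the angle C3-Cu1-Br4 is 61°, at the finish 88°. The angle N2-Cu1-C3 is 91° at the top and 83° at the finish. At the end of this step one nitrogen of the chelating ligand is held only loosely by copper.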